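`C1CCC(/[CH:2]=[CH:5]/[CH2:9][SiH3:3])C1>>C1CCC([C@@H:2]([SiH3:3])[CH:5]=[CH2:9])C1`

`FC(F)(F)c1ccc(/[CH:2]=[CH:5]/[CH2:9][SiH3:3])cc1>>FC(F)(F)c1ccc([C@@H:2]([CH:5]=[CH2:9])[SiH3:3])cc1`

Each of the two reactions drawn here, read from left to right, is a 1,3-silyl shift of an allylsilane.

What stays the same in both reactions is the working part: a three-carbon chain of C2, C5 and C9, with a double bond between C2 and C5 in the starting material and a silyl group, silicon atom Si3, on the end carbon C9. In each reactant C9 is a plain methylene. The silyl group ends up at the other end of the chain: the Si3-C2 bond forms and the Si3-C9 bond breaks. The C9-C5 bond rises to a double bond, and the C5-C2 bond drops to a single bond. The one thing changed is the group on C2, so it sits directly on an atom that gains a bond to silicon. In the cyclopentyl member that group is a saturated carbon ring, joined through one ring carbon. This ring has five carbons. In the 4-(trifluoromethyl)phenyl member it is a benzene ring with a trifluoromethyl group para to the point of attachment. Each product is a terminal alkene, with C5 and C9 as its vinyl group. In each product C2 carries hydrogen, silicon, the vinyl group and the changed group.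

No structure is optimised anew for the other kind of energy: geometries and harmonic frequencies are those of B3LYP-D3(BJ)/def2-SVP; no lower barrier is named where the two lie within 1.0 kcal/mol; the level B3LYP-D3(BJ)/def2-SVP and the gas phase apply to every barrier here; for either member a barrier is the height above the reactant at its lowest located minimum; 298.15 K and 1 atm, ideal gas, are the conditions of the free energies.

In electronic energy, the cyclopentyl member has a barrier of 51.0 kcal/mol and the 4-(trifluoromethyl)phenyl member one of 47.5 kcal/mol; between the two lies a gap of 3.5 kcal/mol, the 4-(trifluoromethyl)phenyl member being the lower.

For the cyclopentyl member the barrier in free energy is 52.6 kcal/mol, for the 4-(trifluoromethyl)phenyl member it is 48.1 kcal/mol; between the two lies a gap of 4.5 kcal/mol, the 4-(trifluoromethyl)phenyl member being the lower.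

With the change of the kind of energy the cyclopentyl member's barrier moves by +1.6 kcal/mol and the 4-(trifluoromethyl)phenyl member's by +0.6 kcal/mol; with its sign, as the 4-(trifluoromethyl)phenyl member's barrier less the cyclopentyl member's, the gap reads -3.5 kcal/mol and then -4.5 kcal/mol: a move of 1.0 kcal/mol.

Over 257 counted pairs, made of 198 reactions of this class, the sizes of the moves have these medians: 0.4 kcal/mol for a barrier, 0.3 kcal/mol for a gap; for eight of ten gaps the move is 0.6 kcal/mol or less; the order that is called in electronic energy, in 166 pairs, stands in free energy in 153, is turned round in none and is too close to call in 13; the count takes in this pair too.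

Turning to a further pair of the class, the gap in free energy is usually found within 0.6 kcal/mol of the gap in electronic energy; a barrier by itself moves by 0.4 kcal/mol in the median, more than a gap (0.3 kcal/mol) but less than twice as far; what is counted is what the change of the kind of energy does to a pair's gap, not the error of the harmonic treatment.

The gap of this pair moves by 1.0 kcal/mol, which lies beyond the 0.6 kcal/mol that covers eight cases of ten; and the order stands: the lower barrier is the 4-(trifluoromethyl)phenyl member's in electronic energy and in free energy.

How often such an estimate holds was counted on some computed cases of the class; for further cases it may hold less often.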